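What does "the barrier" of this step mean, and how high is it? The structures as drawn are `CC(n1cc(c2c1ncc(/[CH:9]=[N:6]/c1ccc(F)cc1)c2)C#N)(C)C.[OH:10][C:8]([C@H]1[N:5](/[CH:3]=[CH:7]\C)CCC1)=O>>c1c([C@H:9]([NH:6]c2ccc(cc2)F)[C@@H:7](C)/[CH:3]=[N+:5]2\CCC[C@H]2[C:8]([O-:10])=O)cnc2c1c(cn2C(C)(C)C)C#N`. In the substrate, the imine carbon C9 carries the fused bicycle with its cyano group and tert-butyl group, and the imine nitrogen N6 carries a fluorophenyl ring. In the propanal proline enamine, C7 carries a methyl group, C3 is bonded to the ring nitrogen N5, and the carboxylic acid group, with C8, O10 and H10, sits on the ring carbon next to N5. Between the two sides, C9-C7 forms, N6-H10 forms and H10-O10 breaks. C3-C7 becomes single, C9-N6 falls to a single bond, and N5-C3 becomes a double bond. The product is drawn with a positive charge on N5 and a negative charge on O10. In kind, the step is an addition of a proline enamine to an imine.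

How high does the saddle point of this step lie, which kind of energy is being quoted, and from which zero is it counted? Here, gas-phase electronic energy is meant, measured from the isolated molecules, unless said otherwise. Both energies and geometries are those of a neural network potential, OrbMol v2. On that convention the step has a barrier of 4.9 kcal/mol, in electronic energy, above the separate molecules. The barrier rests on one initial conformer.

The kind of energy comes next. In the treatment of low modes after Grimme, the entropy of each vibration lies between that of a harmonic oscillator and that of a free rotor, the softer the vibration the closer to the rotor, while zero-point energy and enthalpy stay harmonic. Free energy (1 atm, 298 K, Grimme's treatment of low modes) instead of electronic energy raises the barrier measured from the separated molecules by 17.8 kcal/mol. The step then stands at a barrier of 22.7 kcal/mol, in free energy, above the separate molecules.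

What happens to the number when the count begins at the two partners bound to each other? Counting from the two partners' complex instead of the separated molecules puts 11.0 kcal/mol on the electronic barrier. The step then shows a barrier of 15.9 kcal/mol, in electronic energy, above the two partners' complex. The free-energy count comes to a barrier of 18.6 kcal/mol, in free energy, above the complex of both partners.

This step has a -1.0 kcal/mol reaction energy, in electronic energy, between the minima at either end (counted from the reactants' complex, not from the isolated molecules). The potential imitates ωB97M-V in def2-TZVPD. To agree with DFT on steps of this kind, the energy of the saddle point was lowered by three tenths of a kcal/mol. Zero-point energy is not part of the electronic energies, and a hydrogen moves in this step.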